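In `[H]/N=[C:6](\C)[N:1](N)/[CH:9]=[N:5]/C>>[H]/N=[C:6](\C)[N:5](C)/[CH:9]=[N:1]/N` the bond to make is C6-N5 and the bond to break is N1-C6. In this step a carbon-nitrogen bond forms, a carbon-nitrogen bond breaks, a carbon-nitrogen single bond becomes a double bond and a carbon-nitrogen double bond becomes a single bond; the steps of its class, steps that start from one molecule, taken from two public data sets and computed anew, all share this pattern of bonds between the same elements. In the steps of one class the same bonds change and the same ones share an atom; the members have at most 9 non-hydrogen atoms. The reactant is an open chain with N1 at its middle. N1 carries an amino group and has single bonds to C6 and C9. C6 bears a methyl group and a double bond to a nitrogen with one hydrogen on it. C9 bears one hydrogen and a double bond to N5, and N5 bears a methyl group. The atoms C6, N1, C9 and N5 make up one stretch of the chain, with C6 and N5 at its two ends. At the saddle point these four reacting atoms form a ring of four atoms. N1-C9 rises to a double bond, and C9-N5 drops to a single bond. The product is again an open chain, now with N5 at its middle: N5 has single bonds to C6 and C9 beside its methyl group, while N1 bears the amino group and a double bond to C9. Gas phase, electronic energies, barriers from the minimum at the reactant end of the path; the geometries come from B3LYP-D3(BJ)/def2-SVP. The barrier of this step: 53.5 kcal/mol at B3LYP/def2-SVP; 53.0 kcal/mol at B3LYP-D3(BJ)/def2-SVP; the move, -0.5 kcal/mol. Over 83 steps of the class, computed alike, that change has a median of 0.0 kcal/mol; its middle eight tenths run from -0.8 kcal/mol to +0.7 kcal/mol: this step lies inside that span. A small median move, 0.0 kcal/mol: the allowance is what to mind; take the barrier at B3LYP/def2-SVP of a next step computed alike and add the median of its class; the barrier at B3LYP-D3(BJ)/def2-SVP should lie within 0.8 kcal/mol of that: the sum lay that near in eight of ten or more of the steps counted. This step's own barriers, 53.5 kcal/mol at B3LYP/def2-SVP and 53.0 kcal/mol at B3LYP-D3(BJ)/def2-SVP, differ by 0.5 kcal/mol; once the median is added the distance is 0.5 kcal/mol (the sum: 53.5 kcal/mol): within the allowance. This step belongs to the 83 steps counted.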